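Let us read the groups on the reacting atoms straight off the board: `CO[C:3](=[CH2:7])[CH-:6][N+:2](c1ccc(F)cc1)=[CH2:5]>>CO[C:3]1=[CH:6][N:2](c2ccc(F)cc2)[CH2:5][CH2:7]1`. On the left, C3 carries a methoxy group and a double bond to C7, a methylene end. C5 is a second methylene end, double-bonded to N2. N2 bears a fluorophenyl ring and the formal positive charge. Between N2 and C3 stands C6, a carbon with one hydrogen and the formal negative charge. As drawn, from left to right, this step is a 1,5-electrocyclisation of a C-vinyl azomethine ylide.

Now we follow the bonds. C5-C7 forms, and we see no bond drawn as breaking. The product holds a five-membered ring and no formal charges. In the same step, C6-C3 rises to a double bond, while N2-C5 and C3-C7 each drop to a single bond.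

That leaves us several open questions. How far has the new bond come at the saddle point? Where do the three shifting bonds stand there? Which end of the new bond changes its charge on the way up? And how high is the climb?

Take the distance. The optimised saddle point has C5-C7 measuring 2.51 Å at the transition state, and the finished ring has C5-C7 measuring 1.55 Å at the product end of the path.

For the electronic side, we need a definition: by bond order is meant the Wiberg bond order in the IAO basis, by charge the IAO charge, at B3LYP-D3(BJ)/def2-SVP. The transition state has C5-C7 with a bond order of 0.40 at the transition state, and C5-C7 has made 28% of its change in bond order. On the drawn framework we read C6-C3 with a bond order of 1.40, N2-C5 with a bond order of 1.30 and C3-C7 with a bond order of 1.41. This is an early transition state. The path has a single stage.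

What about the two ends of the new bond? The end on nitrogen shows a charge of -0.33 e on C5 at the reactant end of the path and a charge of -0.25 e on C5 at the transition state. The end on the methoxy-bearing carbon shows a charge of -0.39 e on C7 at the reactant end of the path and a charge of -0.38 e on C7 at the transition state.

Now we turn to the energies, and we fix the convention: unless the sentence names something else, read every energy as electronic energy with zero-point energy at PBE0-D3(BJ)/def2-TZVP on geometries from B3LYP-D3(BJ)/def2-SVP in the gas phase and every barrier as measured from the reactant at its lowest located minimum. The climb to the saddle point comes out as a 9.6 kcal/mol barrier above the reactant at its lowest located minimum, in electronic energy with zero-point energy at PBE0-D3(BJ)/def2-TZVP//B3LYP-D3(BJ)/def2-SVP in the gas phase.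

What happens once a continuum surrounds the molecule? Going from the gas phase to the SMD (solvation model based on density) continuum model of acetonitrile at B3LYP-D3(BJ)/def2-SVP, in electronic energy, lowers the barrier, counted from the reactant at its lowest located minimum, by 1.7 kcal/mol. For the other continuum medium, going from the gas phase to the SMD (solvation model based on density) continuum model of toluene at B3LYP-D3(BJ)/def2-SVP, in electronic energy, moves the barrier, counted from the reactant at its lowest located minimum, by 0.7 kcal/mol: the two values count as about the same.

Where does the step end, with the ring closed and the formal charges gone? The calculation closes the step with a -42.3 kcal/mol reaction energy between the reactant and the product, each at its lowest located minimum, in electronic energy with zero-point energy at PBE0-D3(BJ)/def2-TZVP//B3LYP-D3(BJ)/def2-SVP in the gas phase.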